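`[CH:7]#[N+:9][CH2-:2].COc1cccc([C:1]#[C:5]C)c1`

Two bonds have to be made, C7-C1 and C2-C5, and no bond is drawn as breaking in `[CH:7]#[N+:9][CH2-:2].COc1cccc([C:1]#[C:5]C)c1>>COc1cccc([C:1]2=[C:5](C)[CH2:2][N:9]=[CH:7]2)c1`. The step drawn here, read from left to right, is a 1,3-dipolar cycloaddition of a nitrile ylide to an alkyne. The ylide, `[CH:7]#[N+:9][CH2-:2]`, is a chain of three heavy atoms. C7, at one end, carries one hydrogen and is joined to N9 by a triple bond. N9 carries the formal positive charge and is joined by a single bond to C2, a methylene end that carries the formal negative charge. The alkyne, `C[C:5]#[C:1]c1cccc(OC)c1`, is an internal one, with no hydrogen on either alkyne carbon. C1 carries an aryl ring with a methoxy group meta to the alkyne, and C5 carries a methyl group. Each new bond joins one end of the ylide to one alkyne carbon: C7-C1 ties the hydrogen-bearing end to the aryl-bearing carbon, and C2-C5 ties the methylene end to the methyl-bearing carbon. The product, `COc1cccc([C:1]2=[C:5](C)[CH2:2][N:9]=[CH:7]2)c1`, holds one new five-membered ring made up of C1, C5, C2, N9 and C7. C1-C5, drawn triple in the alkyne, is drawn double in this ring, a second double bond joins N9 and C7, and the drawing carries no formal charge. One level throughout, B3LYP-D3(BJ)/def2-SVP, geometries and harmonic frequencies included; 298.15 K, ideal gases at 1 atm each; in this class two molecules meet at the saddle point; each barrier is taken from the separated molecules. A free energy of activation holds more than the electronic barrier: the changes in zero-point energy and thermal enthalpy, and the entropy change times minus the temperature. This step's barrier: 10.0 kcal/mol in electronic energy, 22.9 kcal/mol in free energy; the correction is +12.9 kcal/mol. Taken alone the entropy term amounts to +12.4 kcal/mol; joining two freely moving molecules into one unit at the saddle point trades translation and rotation for vibration. Among 167 steps of this class the correction runs from +11.6 kcal/mol to +13.7 kcal/mol in four cases of five, with +12.6 kcal/mol as its median; the step told here lies inside that range. To estimate a further step of this class, add 12.6 kcal/mol to its electronic barrier and expect to be within 1.1 kcal/mol, as for at least four in five counted steps. Checked on this step itself: 22.6 kcal/mol from the rule, 22.9 kcal/mol from the calculation, a distance of 0.3 kcal/mol, inside the margin.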